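Which bonds change when this boron compound reacts, and how high is the climb?

Let us take it slowly and start from the drawing: `CO[B:2](OC)[CH2:6][C:5](c1cccc(C(F)(F)F)c1)=[O:8]>>CO[B:2](OC)[O:8][C:5](c1cccc(C(F)(F)F)c1)=[CH2:6]`. On the left, B2 carries two methoxy groups and is bonded to the methylene carbon C6. C6 is bonded to the carbonyl carbon C5. C5 holds O8 by a double bond and also carries a phenyl ring with a trifluoromethyl group in the meta position. On the right, B2 sits on O8, and C5 and C6 are joined by a double bond. So B2-O8 forms, B2-C6 breaks, C5-O8 drops to a single bond and C6-C5 rises to a double bond.

As drawn, from left to right, this step is a 1,3-shift of boron from carbon to oxygen in an alpha-boryl ketone.

What could one foresee from the structures alone? The forecaster reasoned that the new boron-oxygen bond would be much stronger than B2-C6, so that the product should lie well below the reactant. It thought that the two methoxy groups would temper the acidity of boron. It also thought that the trifluoromethyl group would weaken O8 as a donor. Both effects should push the barrier up, but the forecaster judged that the geometry would be favourable, with B2 already close to O8. It expected the lone pair on O8 to engage B2 before B2-C6 stretched, so that B2-O8 would form ahead of the breaking of B2-C6. The forecaster reasoned that a strongly downhill step should have an early transition state, and it expected a single stage with no intermediate plateau.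

Now to the calculation. The level is B3LYP-D3(BJ)/def2-SVP in the gas phase and the energies are given in electronic energy, unless something else is named; a barrier is counted from the minimum at the reactant end of the path. Bond orders are Wiberg bond orders in the IAO basis and charges are IAO charges.

Watch B2 between O8 and C6: 1% into the stretch of the path in which the bonds change, the electronic energy at B3LYP-D3(BJ)/def2-SVP in the gas phase stands at 12.7 kcal/mol above the minimum at the reactant end of the path; B2-O8 is 2.27 Å long (bond order 0.10), B2-C6 is 1.61 Å long (0.89).

Where does the transition state lie? The transition state lies at 41% of the stretch of the path in which the bonds change. The blind forecast that the transition state would be early does not hold: the two forming and breaking bonds have made 53% of their change in bond order at the transition state, on average: by that measure (under 40% early, over 60% late) it is central; where it lies on the way, in per cent of the stretch, is another measure.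

For the climb to that saddle point, the calculation offers a barrier in electronic energy above the minimum at the reactant end of the path at ωB97M-V/def2-TZVP//B3LYP-D3(BJ)/def2-SVP in the gas phase that comes to 27.1 kcal/mol. Beside it stands a barrier in electronic energy above the minimum at the reactant end of the path at B3LYP-D3(BJ)/def2-SVP in the gas phase that comes to 30.0 kcal/mol. The blind forecast of 17.0 kcal/mol for the barrier in electronic energy above the minimum at the reactant end of the path at B3LYP-D3(BJ)/def2-SVP in the gas phase came out 13.0 kcal/mol too low.

Do B2-O8 and B2-C6 change together or one after the other? B2-O8 reaches half of its change at 34% of the stretch of the path in which the bonds change, and B2-C6 reaches half of its change at 42% of that stretch. The blind forecast that B2-O8 would change before B2-C6 along the path has the numbers leaning its way: they put B2-O8 ahead, though not by enough on every measure for a firm call. The forecast that the path would run in one stage holds: the path has a single stage.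

Look again at B2-O8 and B2-C6: 99% into the stretch of the path in which the bonds change, the electronic energy at B3LYP-D3(BJ)/def2-SVP in the gas phase stands at 4.0 kcal/mol above the minimum at the reactant end of the path; B2-O8 is 1.40 Å long (bond order 0.94), B2-C6 is 2.69 Å long (0.02). The point at 99% of that stretch is not the path's end: its energy stands 13.0 kcal/mol above the minimum at the product end of the path. The whole step has a -9.0 kcal/mol reaction energy in electronic energy between the minima at the two ends of the path at B3LYP-D3(BJ)/def2-SVP in the gas phase.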